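How far apart do two kinds of calculation put the barrier of this step, and what do I allow for on a next step of its class?

Start with what is drawn around the reacting atoms in `C=[C:7]=[CH2:6].[H]/N=[CH:4]\[C:9](=O)CN>>[H]/N=[CH:4]\[C:7](=C)[CH2:6][C:9](=O)CN`. A class means here the same pattern of bonds that form, break or change their order, between the same elements; its members are steps of two public data sets, computed anew.

On the left stand two molecules. The first, `C=[C:7]=[CH2:6]`, is allene: three carbons in a row, joined by two double bonds. C7 is the central carbon and C6 is one of the two methylene ends; the other methylene end carries no label, and none of its bonds is among those that change.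

The second molecule, `[H]/N=[CH:4]\[C:9](=O)CN`, has a ketone and an imine joined directly. C9 is the carbonyl carbon, and it bears its oxygen, an aminomethyl group and C4. C4 is the imine carbon, and it bears one hydrogen, C9 and a double bond to a nitrogen that carries a hydrogen of its own. All four reacting atoms are carbons, and the two that face the allene are already bonded to each other.

Now the changes in this one step. C4-C9 breaks. C6-C9 forms, and C7-C4 forms. C6-C7 drops to a single bond. At the saddle point the reacting atoms form a ring of four atoms, running C4, C7, C6, C9.

In the product, `[H]/N=[CH:4]\[C:7](=C)[CH2:6][C:9](=O)CN`, C4 still carries its imine double bond and now bears C7, C7 keeps its double bond to the unlabelled methylene end, and C6, a methylene group, links C7 to the ketone carbon C9.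

Electronic energies in the gas phase, barriers from the separated molecules; both levels on geometries from B3LYP-D3(BJ)/def2-SVP. At M06-2X/def2-TZVP this step's barrier is 63.3 kcal/mol, at ωB97M-V/def2-TZVP 64.2 kcal/mol: a move by +0.9 kcal/mol. For that change the class's median is +0.1 kcal/mol over 189 steps computed alike; eight of ten lie between -1.0 kcal/mol and +1.5 kcal/mol; this step lies inside that span. Between M06-2X/def2-TZVP and ωB97M-V/def2-TZVP the class's median move is small, +0.1 kcal/mol: on a next step of this class computed alike it is the allowance that counts: 1.4 kcal/mol around the barrier at M06-2X/def2-TZVP with the median added, as in eight of ten or more of these steps. For this step the sum is 63.4 kcal/mol and the barrier at ωB97M-V/def2-TZVP 64.2 kcal/mol: 0.8 kcal/mol apart, within the allowance; without the median added the miss is 0.9 kcal/mol; this step is itself among the 189 steps counted.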